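`Br/[CH:7]=[CH:2]/[CH:4]=[CH2:5].C=CC(=O)[CH:3]=[CH2:9]`

Notes to self on the ring where the bonds change: at the saddle point the reacting atoms C7, C2, C4, C5, C9 and C3 make a ring of six, endo, with the diene part s-cis. The partners are the diene `Br/[CH:7]=[CH:2]/[CH:4]=[CH2:5]` and the dienone `C=CC(=O)[CH:3]=[CH2:9]`, and they give `C=CC(=O)[C@@H:3]1[C@H:7](Br)[CH:2]=[CH:4][CH2:5][CH2:9]1`.

Reading off the drawn structures. C7 carries the bromine and C5 is the methylene end of the diene. C3 sits next to the carbonyl carbon and C9 is the methylene end of that vinyl group. The other vinyl group on the carbonyl carbon is drawn unchanged on both sides. Two bonds form: C5-C9 forms, and C7-C3 forms. C5-C4 drops to a single bond, C2-C7 drops to a single bond, C9-C3 drops to a single bond. C4-C2 rises to a double bond. The product as drawn is a cyclohexene that has the bromine and the acyl group on neighbouring ring carbons.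

The saddle point and the minima on both sides were optimised at B3LYP-D3(BJ)/def2-SVP in the gas phase; every other level named below is a single point on those structures.

What is open: how high is the barrier at the level that gave the geometries? By how much, and which way, does the number differ at each of the two other levels?

Convention to keep in mind when I reread this: energies are given in electronic energy at B3LYP-D3(BJ)/def2-SVP in the gas phase, unless something else is named, and a barrier is counted from the separated molecules.

Shifts before absolute values, one level after the other. For the saddle point of this step, set against B3LYP-D3(BJ)/def2-SVP, ωB97M-V/def2-TZVP//B3LYP-D3(BJ)/def2-SVP raises the barrier, counted from the separated molecules, by 7.4 kcal/mol, both in electronic energy in the gas phase. For the other single-point level, set against B3LYP-D3(BJ)/def2-SVP, ωB97X-D/def2-TZVP//B3LYP-D3(BJ)/def2-SVP raises the barrier, counted from the separated molecules, by 8.0 kcal/mol, both in electronic energy in the gas phase.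

Now the barriers themselves, same order of levels: keeping the structures of the saddle point and of the minima on both sides as B3LYP-D3(BJ)/def2-SVP gave them, the barrier in electronic energy above the separated molecules in the gas phase is 6.9 kcal/mol at B3LYP-D3(BJ)/def2-SVP, 14.3 kcal/mol at ωB97M-V/def2-TZVP and 14.8 kcal/mol at ωB97X-D/def2-TZVP.

Reaction energies get a paragraph of their own. At the geometry's own level the step comes out with a -47.7 kcal/mol reaction energy in electronic energy between the separate, relaxed molecules of the two sides at B3LYP-D3(BJ)/def2-SVP in the gas phase. The first single point yields a -48.2 kcal/mol reaction energy in electronic energy between the separate, relaxed molecules of the two sides at ωB97M-V/def2-TZVP//B3LYP-D3(BJ)/def2-SVP in the gas phase. The second single point has a -46.9 kcal/mol reaction energy in electronic energy between the separate, relaxed molecules of the two sides at ωB97X-D/def2-TZVP//B3LYP-D3(BJ)/def2-SVP in the gas phase.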